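`CS(=O)(=O)[N:4]=[N+:7]=[N-:5].COB(OC)[C:9]#[CH:6]`

The azide `CS(=O)(=O)[N:4]=[N+:7]=[N-:5]` carries a methylsulfonyl group on N4, with N7 in the middle of the chain and N5 bare at its end. The alkyne has a hydrogen on C6 and the varied group on C9: a boron atom of the dimethoxyboryl group in `C#CB(OC)OC`, a ring carbon of the 3-pyridyl group in `C#Cc1cccnc1`. For the dimethoxyboryl member the reaction as drawn is `CS(=O)(=O)[N:4]=[N+:7]=[N-:5].COB(OC)[C:9]#[CH:6]>>COB(OC)[c:9]1[n:5][n:7][n:4](S(C)(=O)=O)[cH:6]1`. N4-C6 forms and N5-C9 forms, and a ring of five atoms closes. The changed group stands directly on C9, an atom that gains a bond.

What should that group do to the barrier? The forecaster reasoned that the sulfonyl group would leave the azide short of electrons and that the azide would want an alkyne able to give up electron density. The forecaster expected the 3-pyridyl ring to extend the pi system of the alkyne and to keep its filled orbital high in energy. The forecaster thought that the empty p orbital on boron would pull density out of the alkyne and lower the filled orbital that the azide needs. It reasoned that the boryl group would suit negative charge on its own carbon and, mistakenly, that the nitrogen arriving at C9 would bring the wrong polarity; that nitrogen, N5, is in fact the electrophilic end of the azide and matches such a carbon. The forecaster concluded that the 3-pyridyl member would have the lower barrier, and it also guessed the size of the gap.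

Unless something else is named, barriers are counted from the separated molecules and given in electronic energy, in the gas phase, at ωB97M-V/def2-TZVP//B3LYP-D3(BJ)/def2-SVP. On the ordering of the two members, the blind forecast that the 3-pyridyl member would have the lower barrier does not hold: the barrier in electronic energy above the separated molecules at ωB97M-V/def2-TZVP//B3LYP-D3(BJ)/def2-SVP in the gas phase for the 3-pyridyl member, 20.9 kcal/mol, is higher than that for the dimethoxyboryl member, 17.4 kcal/mol. The blind forecast of 2.0 kcal/mol for the gap by which the 3-pyridyl member would lie below the other, both barriers taken in electronic energy above the separated molecules at ωB97M-V/def2-TZVP//B3LYP-D3(BJ)/def2-SVP in the gas phase, came out 5.5 kcal/mol too large.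

How far apart do the two barriers stand? In the calculation, the barrier in electronic energy above the separated molecules at ωB97M-V/def2-TZVP//B3LYP-D3(BJ)/def2-SVP in the gas phase of the 3-pyridyl member lies 3.5 kcal/mol above that of the dimethoxyboryl member.

What do the two transition states look like? By bond order is meant the Wiberg bond order in the IAO basis, by charge the IAO charge, at B3LYP-D3(BJ)/def2-SVP. The two forming bonds come up for inspection in each member: N4-C6 and N5-C9 are about equally far along at the transition state of the dimethoxyboryl member, and N4-C6 and N5-C9 are about equally far along at the transition state of the 3-pyridyl member. Along the path, the transition state is early in both members. The two members are about the same in the mean share of their change in bond order that the two forming bonds have made, the charge on N4, the charge on N5 and the synchronicity, all at the transition state.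

Which atoms show a contrast? At the atom that bears the changed group, the charge on C9 at the transition state of the dimethoxyboryl member, -0.17 e, is more negative than that at the transition state of the 3-pyridyl member, -0.05 e. At the terminal end of the alkyne, the dimethoxyboryl member shows C6 with a charge of -0.14 e at the transition state of the dimethoxyboryl member, and the 3-pyridyl member shows C6 with a charge of -0.16 e at the transition state of the 3-pyridyl member.

Where does the step end? The reaction energy in electronic energy between the separate, relaxed molecules of the two sides at ωB97M-V/def2-TZVP//B3LYP-D3(BJ)/def2-SVP in the gas phase for the dimethoxyboryl member, -63.6 kcal/mol, is higher than that for the 3-pyridyl member, -66.6 kcal/mol.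

What do the barriers come to with the method that gave the geometries? The barrier in electronic energy above the separated molecules at B3LYP-D3(BJ)/def2-SVP in the gas phase for the dimethoxyboryl member, 11.2 kcal/mol, is lower than that for the 3-pyridyl member, 15.0 kcal/mol.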